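The ring to watch in `C[C:3]1=[CH:7][CH:5]=[CH:9]C1.N#C[CH:6]=[CH2:4]>>C[C@@:3]12C[C@@H:9]([CH:5]=[CH:7]1)[C@@H:6](C#N)[CH2:4]2` is the ring of six reacting atoms at the saddle point: C3, C7, C5, C9, C6 and C4. As drawn, from left to right, this step is a Diels-Alder reaction. The diene is a methylcyclopentadiene, a five-membered carbon ring with double bonds between C3 and C7 and between C5 and C9, joined through the single bond C7-C5, and with a ring methylene linking C3 to C9. C3 carries a methyl group, while C7, C5 and C9 each carry one hydrogen. The other molecule is acrylonitrile, with its double bond at C4-C6: C4 is a methylene end, and C6 carries one hydrogen and the cyano group. The saddle point is the endo one, with the cyano group as reference. Two bonds form, C3-C4 and C9-C6. C3-C7, C5-C9 and C4-C6 each drop to a single bond, and C7-C5 rises to a double bond. The product is a bridged bicycle in which the old ring methylene spans C3 and C9; C3 is now a quaternary carbon bearing the methyl group, and C6 a ring carbon bearing the cyano group. Measured from the separated molecules, the two barriers share one level, B3LYP-D3(BJ)/def2-SVP in the gas phase, which also gave geometries and harmonic frequencies; in this class two molecules meet at the saddle point. The energy that vibrations keep at absolute zero, the zero-point energy, differs between starting point and saddle point: that difference is added to the electronic barrier. This step's barrier goes from 9.0 kcal/mol in electronic energy to 11.1 kcal/mol with zero-point energy: by +2.1 kcal/mol. +1.7 kcal/mol is the median correction over 3,922 of the class's steps, and +1.3 kcal/mol to +2.1 kcal/mol holds four in five of them; the step told here lies at the upper end of that range. The rule to carry over: electronic barrier plus 1.7 kcal/mol gives the barrier with zero-point energy, within 0.4 kcal/mol for at least four in five counted steps. Applied here the rule yields 10.7 kcal/mol, the calculation 11.1 kcal/mol; that leaves 0.4 kcal/mol, which is inside the margin.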